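What did the forecaster have to go on? It had the two drawn reactants, `C/[N:4]=[O+:1]\[C-:3](C)C` and `C[CH3:7]`, the drawn product `C[NH:4][O:1][C:3](C)(C)[CH2:7]C`, and the list of bonds that change. It had no geometry of the saddle point and no energy of any kind.

The drawings themselves say this. C3 carries two methyl groups, a formal negative charge and a bond to O1. O1 carries the formal positive charge and is bonded to N4, which bears one methyl group. Between the reactant picture and the product picture, C3-C7 forms, N4-H7 forms and C7-H7 breaks. The product is one molecule, in which C3 has four neighbours other than hydrogen.

How high a barrier would one guess from that? The forecaster reasoned that ethane offers no activation. It thought that the bond from C7 to H7 would be strong and unpolarised, and that nothing next to C7 could steady a partial charge there. The forecaster judged that the two methyl groups on C3 should make that carbon a poor nucleophile. A high barrier of the kind met in attack on a plain alkane was therefore expected.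

And where would the transition state lie? The forecaster expected the product to lie below the reactants, which it thought should keep the transition state from being very late. The forecaster expected that the new carbon-carbon bond would be partly formed there and that the carbon-hydrogen bond would be stretched but unbroken. The forecaster concluded that such a balance should place the transition state in the central region.

What has to be known first is the geometry at the saddle point. The calculation gives 2.44 Å for C3-C7 and 1.39 Å for N4-H7 and 1.32 Å for C7-H7 at the transition state. The reacting atoms form a ring of five atoms there.

Lengths alone do not tell how much bonding is present, and a second measure is needed: the bond orders are of Wiberg's kind, in the IAO basis and the charges are IAO charges, at B3LYP-D3(BJ)/def2-SVP on the data set's geometries. By that measure the calculation gives a bond order of 0.29 for C3-C7 at the transition state and a bond order of 0.52 for C7-H7. For the bond to nitrogen: the bond order of N4-H7 at the transition state, 0.40, is larger than that of C3-C7, 0.29. On each bond's share of its change: C3-C7 stands at 29% of its change in bond order at the transition state, and C7-H7 stands at 46% of its change in bond order. On the two bonds to H7: C7-H7 and N4-H7 are about equally far along at the transition state. Over all three: on average the three forming and breaking bonds stand at 40% of their change in bond order at the transition state. The charges put 0.32 e on C3 and -0.42 e on C7.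

Now the energies, and with them the question of what they are counted in: what follows is electronic energy at B3LYP-D3/TZVP in the gas phase wherever nothing else is named, with each barrier counted from the separate reactants, each as the data set optimised it on its own. The RGD1 data set reports no path followed from this saddle point at a DFT level; it assigned the saddle point to this reaction with a trained classifier; the energies, at B3LYP-D3/TZVP, are the set's own, and the bond orders and charges are ours, at B3LYP-D3(BJ)/def2-SVP on the set's geometries. For the forward direction the calculation gives a barrier in electronic energy at B3LYP-D3/TZVP in the gas phase (above the separate reactants, each as the data set optimised it on its own) that comes to 25.9 kcal/mol. For the two sides it gives a reaction energy in electronic energy at B3LYP-D3/TZVP in the gas phase (between the molecules of the two sides, each as the data set optimised it on its own) that comes to -60.1 kcal/mol. The way back has an 86.0 kcal/mol reverse barrier in electronic energy at B3LYP-D3/TZVP in the gas phase (above the product as the data set optimised it on its own).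

That leaves the four items, one by one. On the carbon-carbon distance: the blind forecast of 2.20 Å for C3-C7 at the transition state is 0.24 Å shorter than the calculated value. On the carbon-hydrogen distance: the forecast of 1.40 Å for C7-H7 is 0.08 Å longer than the calculated value and counts as a hit. On the place of the transition state: the blind forecast that the transition state would be central does not hold: the transition state is early. On the barrier: the blind forecast of 50.0 kcal/mol for the barrier in electronic energy at B3LYP-D3/TZVP in the gas phase (above the separate reactants, each as the data set optimised it on its own) lies 24.1 kcal/mol over the calculated value.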